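`CC(C)[C:7]([C:10](C)=[O:1])=[C:9]=[O:5].[CH2:4]=[O:2]`

I start with O1-C4 and C9-O2, the two bonds that must form in `CC(C)[C:7]([C:10](C)=[O:1])=[C:9]=[O:5].[CH2:4]=[O:2]>>CC(C)[C:7]1=[C:10](C)[O:1][CH2:4][O:2][C:9]1=[O:5]`. Nothing breaks outright. C7 carries an isopropyl group. C10 carries a methyl group. O1-C10 drops to a single bond. C4-O2 drops to a single bond. C7-C9 drops to a single bond. C10-C7 rises to a double bond. The product `CC1=C(C(C)C)C(=O)OCO1` has a six-membered ring.

The step drawn here, read from left to right, is a [4+2] cycloaddition of an alpha-oxoketene with a carbonyl compound to a 1,3-dioxin-4-one.

How high is the saddle point? Which kind of energy do I quote, at which level, in which medium? I settle the convention now: unless something else is named, an energy here is an electronic energy at ωB97M-V/def2-TZVP on geometries from B3LYP-D3(BJ)/def2-SVP in the gas phase, and a barrier is counted from the separated molecules. On that footing I write down a barrier of 7.6 kcal/mol in electronic energy above the separated molecules at ωB97M-V/def2-TZVP//B3LYP-D3(BJ)/def2-SVP in the gas phase.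

I work through the kinds of energy in turn. The zero-point correction comes next, and I get a barrier of 10.2 kcal/mol in electronic energy with zero-point energy above the separated molecules at ωB97M-V/def2-TZVP//B3LYP-D3(BJ)/def2-SVP in the gas phase. Then I take enthalpy, which gives a barrier of 9.0 kcal/mol in enthalpy above the separated molecules at ωB97M-V/def2-TZVP//B3LYP-D3(BJ)/def2-SVP in the gas phase.

The free energy of activation is the free-energy difference between the saddle point and the separated molecules in a chosen standard state. The harmonic treatment gives a barrier of 22.3 kcal/mol in free energy (harmonic, 1 atm) above the separated molecules at ωB97M-V/def2-TZVP//B3LYP-D3(BJ)/def2-SVP in the gas phase. I change the treatment of the low modes and reach a barrier of 22.2 kcal/mol in free energy (low modes after Grimme, 1 atm) above the separated molecules at ωB97M-V/def2-TZVP//B3LYP-D3(BJ)/def2-SVP in the gas phase. I change the standard state as well. The harmonic treatment then gives a barrier of 20.4 kcal/mol in free energy (harmonic, 1 M) above the separated molecules at ωB97M-V/def2-TZVP//B3LYP-D3(BJ)/def2-SVP in the gas phase. The low-mode treatment gives a barrier of 20.3 kcal/mol in free energy (low modes after Grimme, 1 M) above the separated molecules at ωB97M-V/def2-TZVP//B3LYP-D3(BJ)/def2-SVP in the gas phase.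

Next I keep the geometries and change the level. The barrier in electronic energy above the separated molecules in the gas phase, always with the saddle point and the minima on both sides as optimised at B3LYP-D3(BJ)/def2-SVP, comes to 3.2 kcal/mol at B3LYP-D3(BJ)/def2-SVP, 3.0 kcal/mol at B3LYP-D3(BJ)/6-31G(d), 6.7 kcal/mol at B3LYP-D3(BJ)/def2-TZVP, 6.4 kcal/mol at M06-2X/6-31G(d) and 7.6 kcal/mol at ωB97M-V/def2-TZVP. I compare each one with the geometry's own level. I begin with the same functional: in electronic energy in the gas phase, the change from B3LYP-D3(BJ)/def2-SVP to B3LYP-D3(BJ)/def2-TZVP//B3LYP-D3(BJ)/def2-SVP raises the barrier, counted from the separated molecules, by 3.5 kcal/mol. Then the other functional: in electronic energy in the gas phase, the change from B3LYP-D3(BJ)/def2-SVP to M06-2X/6-31G(d)//B3LYP-D3(BJ)/def2-SVP raises the barrier, counted from the separated molecules, by 3.2 kcal/mol. One pair remains: in electronic energy in the gas phase, the change from B3LYP-D3(BJ)/def2-SVP to B3LYP-D3(BJ)/6-31G(d)//B3LYP-D3(BJ)/def2-SVP moves the barrier, counted from the separated molecules, by 0.2 kcal/mol, which counts as about the same.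

Solvent comes last. I take one medium, then the other. Going from the gas phase to a conductor-like polarizable continuum model of acetonitrile at B3LYP-D3(BJ)/def2-SVP, in electronic energy, raises the barrier, counted from the separated molecules, by 2.4 kcal/mol. Then, going from the gas phase to the SMD (solvation model based on density) continuum model of acetonitrile at B3LYP-D3(BJ)/def2-SVP, in electronic energy, raises the barrier, counted from the separated molecules, by 1.5 kcal/mol. I turn to the other medium. Going from the gas phase to a conductor-like polarizable continuum model of toluene at B3LYP-D3(BJ)/def2-SVP, in electronic energy, raises the barrier, counted from the separated molecules, by 1.3 kcal/mol. Then, going from the gas phase to the SMD (solvation model based on density) continuum model of toluene at B3LYP-D3(BJ)/def2-SVP, in electronic energy, moves the barrier, counted from the separated molecules, by 0.9 kcal/mol, which counts as about the same.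

Where does the step lead? The path shows a -31.6 kcal/mol reaction energy in electronic energy between the minima at the two ends of the path at B3LYP-D3(BJ)/def2-SVP in the gas phase. The step has a -31.3 kcal/mol reaction energy in electronic energy between the minima at the two ends of the path at ωB97M-V/def2-TZVP//B3LYP-D3(BJ)/def2-SVP in the gas phase.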